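At the reactant end of the path stands a single molecule, `O=[C:4]1[CH2:8][CH2:5][N:7]1C1CCC1`. Its central feature is a four-membered ring: the carbonyl carbon C4, the methylene carbons C8 and C5, and the nitrogen N7. Going round the ring, C4 is bonded to C8, C8 to C5, C5 to N7, and N7 back to C4. C4 also carries the carbonyl oxygen, and N7 carries a cyclobutyl group, a second four-membered ring. Each of C8 and C5 bears two hydrogens.

As drawn, from left to right, this step is a [2+2] cycloreversion of a beta-lactam to an alkene and an isocyanate. The products are `O=[C:4]=[N:7]C1CCC1` and `[CH2:8]=[CH2:5]`. In the isocyanate, C4 and N7 remain bonded, the oxygen stays on C4, and the cyclobutyl group stays on N7; the alkene consists of C8 and C5 with their hydrogens. All four ring bonds stand among the bonds that change. C8-C4 breaks, and C5-N7 breaks. These two lie opposite each other in the ring, so cutting them leaves two pairs of atoms: C8 with C5, and C4 with N7. C8-C5 rises to a double bond, and N7-C4 rises to a double bond. The carbon-oxygen double bond and the cyclobutyl ring are drawn alike on both sides of the reaction.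

Several things remain open. How high is the top of the path? Where, along the stretch in which the bonds change, does the transition state lie? Do C8-C4 and C5-N7 break together, or one after the other? And does the path pass through one stage or through several?

Answers need energies and bond orders, and these rest on two conventions. Unless something else is named, an energy here is an electronic energy at B3LYP-D3(BJ)/def2-SVP in the gas phase, and a barrier is counted from the minimum at the reactant end of the path. The charges are IAO charges and the bond orders are of Wiberg's kind, in the IAO basis.

The place to look is the pair of breaking bonds, C8-C4 and C5-N7, close to the start of that stretch. In the calculation, 4% into the stretch of the path in which the bonds change, the electronic energy at B3LYP-D3(BJ)/def2-SVP in the gas phase stands at 22.0 kcal/mol above the minimum at the reactant end of the path; C8-C4 is 1.53 Å long (bond order 0.92), C5-N7 is 1.73 Å long (0.88).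

Next comes the top of the path. The calculation gives the step a barrier of 58.1 kcal/mol in electronic energy above the minimum at the reactant end of the path at B3LYP-D3(BJ)/def2-SVP in the gas phase. Beside it stands a barrier of 60.3 kcal/mol in electronic energy above the minimum at the reactant end of the path at ωB97M-V/def2-TZVP//B3LYP-D3(BJ)/def2-SVP in the gas phase.

Where on the stretch does this top lie? The transition state comes at 67% of the stretch of the path in which the bonds change. Judged by how far the bond changes have come, the transition state is late.

Now the two breaking bonds, each on its own: at what point of the stretch does each reach the midpoint of its change? C5-N7 reaches half of its change at 51% of the stretch of the path in which the bonds change, and C8-C4 reaches half of its change at 64% of that stretch. Which of the two has come further at the saddle point itself? At the transition state, C5-N7 is further along than C8-C4. And the profile as a whole? The path has a single stage.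

Past the top, the atoms to watch are the two pairs that are parting: how far do C8 and C4 stand from each other near the close of the stretch, and how far C5 and N7? The calculation finds that 97% into the stretch of the path in which the bonds change, the electronic energy at B3LYP-D3(BJ)/def2-SVP in the gas phase stands at 45.4 kcal/mol above the minimum at the reactant end of the path; C8-C4 is 2.29 Å long (bond order 0.09), C5-N7 is 2.38 Å long (0.03). The point at 97% of that stretch is not the path's end: its energy stands 31.0 kcal/mol above the minimum at the product end of the path. The step has a 14.4 kcal/mol reaction energy in electronic energy between the minima at the two ends of the path at B3LYP-D3(BJ)/def2-SVP in the gas phase.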